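`C[S@+:9]([CH-:8]c1ccco1)[C:4](C)(C)[CH3:3]>>C[S:9][CH2:8]c1ccco1.C[C:4](C)=[CH2:3]`

`C[CH-:8][S@@+:9](C)[C:4](C)(C)[CH3:3]>>C[CH2:8][S:9]C.C[C:4](C)=[CH2:3]`

As drawn, from left to right, either reaction is an alpha',beta elimination of a free sulfonium ylide over five centres, the ylide carbon taking the beta hydrogen, giving an alkene and a sulfide.

Constant in both reactions: S9 carries a methyl group, a tert-butyl group through C4, and the ylide carbon C8; S9 is drawn with the plus charge, C8 with the minus. C3 is one of the three methyl carbons on C4, and H3 is the hydrogen on C3 that moves. Bond changes, identical for the 2-furyl member and the methyl member: H3-C8 forms, H3-C3 breaks, C4-S9 breaks, and C3-C4 rises to a double bond. Note to self: the one changed group sits directly on C8, an atom that gains a bond, and C8 is also bonded to S9. In the 2-furyl member that group is a 2-furyl ring joined to C8 through a ring carbon; in the methyl member it is a plain methyl group. The furan ring is five-membered with one oxygen. Products: both members give isobutene, built from C3, C4 and the rest of the tert-butyl group. The sulfide keeps S9 bonded to its methyl group and to C8: the 2-furyl member gives the furan-bearing methyl sulfide, the methyl member gives ethyl methyl sulfide.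

No structure is optimised anew for either level: the geometries are those of B3LYP-D3(BJ)/def2-SVP; the numbers compared are electronic energies in the gas phase; both members' barriers are counted from the reactant at its lowest located minimum; which barrier is the lower is said only for gaps over 1.0 kcal/mol.

The 2-furyl member comes to a barrier of 14.1 kcal/mol at B3LYP-D3(BJ)/def2-SVP, the methyl member to one of 9.4 kcal/mol; the gap is 4.7 kcal/mol, and the lower barrier is the methyl member's.

At ωB97M-V/def2-TZVP one finds a barrier of 23.7 kcal/mol for the 2-furyl member and of 18.9 kcal/mol for the methyl member: the two lie 4.8 kcal/mol apart, and the methyl member has the lower barrier.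

Between B3LYP-D3(BJ)/def2-SVP and ωB97M-V/def2-TZVP the two barriers move by +9.6 kcal/mol (the 2-furyl member) and +9.5 kcal/mol (the methyl member); the gap between the two, counted as the methyl member's barrier less the 2-furyl member's, changes from -4.7 kcal/mol to -4.8 kcal/mol, by 0.1 kcal/mol.

For the 40 pairs counted in this class, which 33 reactions make up, by size, the median move is 9.7 kcal/mol for a barrier and 0.8 kcal/mol for a gap, and eight gaps of ten move by 1.2 kcal/mol or less; the order that is called at B3LYP-D3(BJ)/def2-SVP, in 24 pairs, stands at ωB97M-V/def2-TZVP in 21, is turned round in none and is too close to call in 3; the count takes in this pair too.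

Should a further pair of this class come up, the gap at B3LYP-D3(BJ)/def2-SVP carries over to ωB97M-V/def2-TZVP as it is, within 1.2 kcal/mol in eight cases of ten; a single barrier is another matter: its median move, 9.7 kcal/mol, is at least twice the gap's, 0.8 kcal/mol; these numbers leave aside how near either level comes to the truth.

With 0.1 kcal/mol, the move of this pair's gap lies within the allowance of 1.2 kcal/mol; the pair's order holds: the methyl member has the lower barrier at B3LYP-D3(BJ)/def2-SVP and at ωB97M-V/def2-TZVP.

How often such an estimate holds was counted on some computed cases of the class; for further cases it may hold less often.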